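Which bonds have to be made and broken in this step? You read them off the labelled reaction: `CC(C)[C:5](/[CH:8]=[N:4]/C)=[N+:1]=[N-:2]>>CC(C)[c:5]1[cH:8][n:4](C)[n:2][n:1]1`. The step drawn here, read from left to right, is a ring closure of an alpha-diazoimine to a 1,2,3-triazole.

What stands on the left? An open chain with no ring in it. Its diazo group, N1 and N2, stands on C5, with the formal plus charge on N1 and the formal minus charge on N2. C5 is bonded to C8, and C8 is doubly bonded to N4, the imine nitrogen. C5 carries an isopropyl group, C8 a hydrogen, and N4 a methyl group. What stands on the right? A neutral five-membered ring of two carbons and three nitrogens. Which bond is new? N4-N2 forms, and that closes the ring. Which bond is gone? None: no bond breaks here. What do you see at the imine end? N4-C8 drops to a single bond, and C8-C5 rises to a double bond; at the diazo end, C5-N1 drops to a single bond. The formal charges on N1 and N2 are gone on the product side.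

For both reaction energies the reactant side's energy is taken off the product side's: a difference between the reactant and the product, each at its lowest located minimum; a single level serves throughout, B3LYP-D3(BJ)/def2-SVP in the gas phase, for geometries and harmonic frequencies too; the class is one in which one molecule becomes another. This step's reaction energy: -22.2 kcal/mol in electronic energy, -20.1 kcal/mol with zero-point energy; the correction is +2.1 kcal/mol. Every vibration keeps some energy even at absolute zero, its zero-point energy; as many molecules leave as entered, and what changes is how stiff the vibrations are. Whatever the class, over 14,077 computed steps in which one molecule becomes another, the largest with 26 non-hydrogen atoms, 0.0 kcal/mol is the median correction, and from -0.9 kcal/mol to +1.8 kcal/mol lie four in five; where no class is known, nothing is added to the electronic reaction energy; keep a margin of 1.8 kcal/mol. Counting this class alone, 92 steps give a median correction of +2.1 kcal/mol, four in five between +1.8 kcal/mol and +2.5 kcal/mol; this step's own correction lies inside that range. The reaction energy with zero-point energy of a further step of this class is estimated by its electronic reaction energy plus 2.1 kcal/mol, the margin being 0.4 kcal/mol, as far as that range reaches from the median; both margins are on the correction between the two kinds of energy, neither on the level's own error. On this step the coarser rule adds nothing: -22.2 kcal/mol against -20.1 kcal/mol computed, 2.1 kcal/mol apart, outside the coarser rule's margin of 1.8 kcal/mol. The class's rule on this step: -22.2 kcal/mol plus 2.1 kcal/mol gives -20.1 kcal/mol, which is the computed value to the tenth; the nearer estimate is the class's.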